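Notes to self on the ring closure of `C[C-:2]=[N+:4]=[O:9]` with `N[C:3]#[N:1]` to give `C[c:2]1[n:1][c:3](N)[o:9][n:4]1`.

Bonds to track: C2-N1 forms and C3-O9 forms. Nothing breaks outright. In the drawing of the reactants C3-N1 is a triple bond, C2-N4 and O9-N4 are double bonds, and in the product all five labelled atoms are members of one ring. C2 carries the methyl group and the formal negative charge, N4 the formal positive charge, O9 is the terminal oxygen. In the other molecule C3 carries the amino group and N1 is the nitrile nitrogen. So the carbon end of the three-atom unit C2, N4, O9 meets nitrogen, and its oxygen end meets carbon. At the saddle point the reacting atoms form a ring of five atoms.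

Geometries: the saddle point and the minima on both sides were optimised at B3LYP-D3(BJ)/def2-SVP in the gas phase. The other two levels are single points on those geometries.

Questions for later reading. How high is the barrier at the level of the geometries? What does each of the other two functionals, with its own basis set, give for it? Which way does each shift go, and by how much?

Convention before any number: energies are given in electronic energy at B3LYP-D3(BJ)/def2-SVP in the gas phase, unless something else is named, and a barrier is counted from the separated molecules.

For the climb to this saddle point the calculation gives a barrier of 7.8 kcal/mol in electronic energy above the separated molecules at B3LYP-D3(BJ)/def2-SVP in the gas phase. The next calculation gives a barrier of 13.4 kcal/mol in electronic energy above the separated molecules at M06-2X/def2-TZVP//B3LYP-D3(BJ)/def2-SVP in the gas phase. The remaining one gives a barrier of 10.4 kcal/mol in electronic energy above the separated molecules at ωB97M-V/def2-TZVP//B3LYP-D3(BJ)/def2-SVP in the gas phase.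

Now the shifts against the level of the geometries, same order. According to the calculation, going from B3LYP-D3(BJ)/def2-SVP to M06-2X/def2-TZVP//B3LYP-D3(BJ)/def2-SVP, in electronic energy in the gas phase, raises the barrier, counted from the separated molecules, by 5.6 kcal/mol. Likewise, going from B3LYP-D3(BJ)/def2-SVP to ωB97M-V/def2-TZVP//B3LYP-D3(BJ)/def2-SVP, in electronic energy in the gas phase, raises the barrier, counted from the separated molecules, by 2.6 kcal/mol.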